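In `C[C:1](C#N)=[N+:2]=[N-:7].c1coc([C:8]#[N:4])n1>>C[C@:1]1(C#N)[N:2]=[N:7][N:4]=[C:8]1c1ncco1` the bonds to make are C1-C8 and N7-N4. Nothing drawn breaks outright. C1-N2 drops to a single bond. C8-N4 drops to a double bond. C1, N2, N7, N4 and C8 end up in one ring of five atoms.

I read the partners next. One partner is `C[C:1](C#N)=[N+:2]=[N-:7]`, with a methyl and a cyano group on C1. Its end atoms are C1 and N7. C1 reaches C8, and N7 reaches N4. The other partner brings C8 and N4, joined by a triple bond.

Now the one change. The oxazol-2-yl member uses `[N:4]#[C:8]c1ncco1`. The propyl member uses `CCC[C:8]#[N:4]`. The oxazol-2-yl group is a ring of five atoms, and its carbon bonded to C8 stands between the ring oxygen and the ring nitrogen. The propyl group is an open chain of three carbons. Either group sits directly on C8, an atom that gains a bond. Everything else stays identical.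

I have three questions. What does this swap do to the barrier? What charge sits on C8 and on N4 at the saddle point? Where does each step end?

The barrier comes before anything else. Here the level is ωB97M-V/def2-TZVP//B3LYP-D3(BJ)/def2-SVP in the gas phase, energies are told in electronic energy and a barrier is measured from the separated molecules, save where something else is named. In the calculation, from the oxazol-2-yl member to the propyl member the barrier in electronic energy above the separated molecules at ωB97M-V/def2-TZVP//B3LYP-D3(BJ)/def2-SVP in the gas phase goes up by 6.9 kcal/mol, from 17.0 kcal/mol to 23.9 kcal/mol.

I turn to the saddle point of each member. The charges are IAO charges and the bond orders are of Wiberg's kind, in the IAO basis, at B3LYP-D3(BJ)/def2-SVP. On its place along the path, the transition state is early in both members. I check the progress of the new bonds and the two end atoms of the other partner. The two members are about the same in the mean share of their change in bond order that the two forming bonds have made, the charge on C1, the charge on N7 and the synchronicity, all at the transition state. I accept that and move on.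

C8 is the atom that carries the group, so I go there. The charge on C8 at the transition state of the propyl member, 0.10 e, is more positive than that at the transition state of the oxazol-2-yl member, 0.06 e. N4 is its partner in the triple bond, and I look at it now. The charge on N4 at the transition state of the propyl member, -0.29 e, is more negative than that at the transition state of the oxazol-2-yl member, -0.26 e.

Then the end of the step. Both products hold the same ring, and they differ in the group on C8. For these two products, the reaction energy in electronic energy between the separate, relaxed molecules of the two sides at ωB97M-V/def2-TZVP//B3LYP-D3(BJ)/def2-SVP in the gas phase for the propyl member, -9.0 kcal/mol, is higher than that for the oxazol-2-yl member, -15.4 kcal/mol.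

One check remains: the barriers at the level that produced the geometries. The barrier in electronic energy above the separated molecules at B3LYP-D3(BJ)/def2-SVP in the gas phase for the oxazol-2-yl member, 14.4 kcal/mol, is lower than that for the propyl member, 21.0 kcal/mol.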